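`[cH:3]1[c:1]([NH:4][C:2](=[O:6])[C:5]2SCCOC=2C)c(-c2ccccc2)ccc1`

Start with the groups on either side of the bond that turns. The carbonyl carbon C2 carries O6 and the ring alkene carbon C5, whose ring also holds a sulfur and an oxygen; the nitrogen N4 carries H4 and the aryl carbon C1, and that aryl ring bears a phenyl group on the carbon beside C1. Here is the molecule: `[cH:3]1[c:1]([NH:4][C:2](=[O:6])[C:5]2SCCOC=2C)c(-c2ccccc2)ccc1`

What moves? The step is a rotation about the bond from carbon to nitrogen in an N-aryl amide. You read the axis off the drawing as C2-N4. Where do the figures come from? A neural network potential named OrbMol v2 yielded structures and energies.

Given the drawing, the type of step and a note on the start, and no number, the forecaster took the barrier to be the cost of breaking the overlap between the nitrogen lone pair and the carbonyl across a partly double C2-N4 bond. That overlap looked weaker than in a simple amide, for the aryl ring on N4 competed for the lone pair, even if its ortho phenyl twisted that ring and limited the competition, and the electron-rich ring alkene at C5 left the carbonyl less hungry for nitrogen donation. Both features pulled the barrier below the usual gas-phase amide figure, while the loss of a weak attractive contact between H4 and the ring sulfur added a little back at the transition state. The end, the forecaster reasoned, put the biaryl beside C5, close to the sulfur or the methyl-bearing alkene carbon, and forced the amide or the ring out of plane at a cost in conjugation. Reduced dipole strain repaid only part of that cost, leaving the end uphill of the start. At the saddle point the lone pair stood perpendicular to the carbonyl system and the nitrogen turned pyramidal, so C2-N4 was pictured as stretching toward a single bond.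

Now the calculation. Energies are gas-phase electronic energy, measured from the starting minimum. From there you find a climb of 13.5 kcal/mol to the saddle point. The path started from a single initial conformer. On the barrier the forecaster offered 16.0 kcal/mol, which is 2.5 kcal/mol too high. Turn round at the finish and you face a barrier of 10.6 kcal/mol for the way back. Where does the path end? The end lies 2.9 kcal/mol above the start. The guess for the end minus the start, 4.5 kcal/mol, turned out 1.6 kcal/mol too high. What did the method learn from? OrbMol v2 imitates ωB97M-V/def2-TZVPD.

Who guards the oxygen? The side of O6 is held by C1 at the outset and by H4 at the finish. At the outset the torsion O6-C2-N4-H4 is about -175°, at the top 73°, at the finish about 10°. The torsion angle O6-C2-N4-C1 is about 5° at the outset, -62° at the top and about -170° at the finish. At the top C1 and H4 straddle the carbonyl plane and lean toward O6.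

What happens to the axis? C2-N4 goes from 1.37 Å at the outset to 1.45 Å at the top and to 1.37 Å at the finish. The forecast of 1.44 Å for the axis at the saddle point lay 0.01 Å too short. At the top the sum of the three bond angles at N4 comes to about 345°; it is 360° at the outset and 360° at the finish. C2-O6 is 1.22 Å at the outset, 1.21 Å at the top and 1.22 Å at the finish. C2-C5 moves from 1.50 Å through 1.47 Å at the top to 1.50 Å.

Does the aryl ring stay put? The group joined through N4-C1 turns as well. At the outset the tilt about N4-C1, counted from flat, is about 5°, at the top about 30°, at the finish about 45°. Just one of the two paths over the top was calculated.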